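`C/[CH:1]=[CH:5]\[CH:8]=[CH2:3].CN(C)C(=O)[CH:2]=[CH2:6]>>CN(C)C(=O)[C@@H:2]1[CH2:3][CH:8]=[CH:5][C@H:1](C)[CH2:6]1`

`C/[CH:1]=[CH:5]\[CH:8]=[CH2:3].O=C[CH:2]=[CH2:6]>>C[C@H:1]1[CH:5]=[CH:8][CH2:3][C@@H:2](C=O)[CH2:6]1`

The two reactions shown share their class: either one, taken from left to right as drawn, is a Diels-Alder reaction.

One group separates the two structures: C2 carries a dimethylcarbamoyl group in the dimethylcarbamoyl member and a formyl group in the formyl member. In each, a carbonyl carbon of that group is bonded directly to C2; that carbon bears a nitrogen with two methyl groups in the dimethylcarbamoyl member and a hydrogen in the formyl member.

The left-hand side of each reaction holds two separate molecules. One is a diene, a chain of four carbons running C1, C5, C8, C3, with a methyl group on C1 and double bonds at C5-C1 and C3-C8. The other is an alkene with its double bond at C2-C6. The right-hand side holds one molecule, with a six-membered carbon ring running C2, C3, C8, C5, C1, C6.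

Two bonds are new on the right-hand side: C3-C2 and C1-C6. No pair of atoms loses its bond. C5-C1, C3-C8 and C2-C6 each drop to a single bond, and C8-C5 rises to a double bond.

The changed group therefore sits on an atom whose bonds change: on the left-hand side at one end of the C2-C6 double bond, and on the right-hand side on a ring carbon that carries the new bond C3-C2, outside the ring.

For both members the reaction energy is taken between the separate, relaxed molecules of the two sides, right-hand side less left-hand side; a difference of 1.0 kcal/mol or less is too close to call; above that, the lower reaction energy is the more negative or less positive one; the structures of reactants and products were optimised once, at B3LYP-D3(BJ)/def2-SVP, and both levels use them; the reaction energies compared are electronic ones, for the gas phase.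

The reaction energies at M06-2X/def2-TZVP are -45.2 kcal/mol (the dimethylcarbamoyl member) and -43.4 kcal/mol (the formyl member): the dimethylcarbamoyl member is lower in reaction energy by 1.8 kcal/mol.

At ωB97M-V/def2-TZVP the dimethylcarbamoyl member shows a reaction energy of -47.3 kcal/mol, the formyl member one of -45.2 kcal/mol, so that the dimethylcarbamoyl member lies 2.1 kcal/mol lower.

The formyl member's reaction energy less the dimethylcarbamoyl member's equals the energy of an exchange on paper, in which the formyl member's reaction runs forwards and the dimethylcarbamoyl member's backwards.

Putting ωB97M-V/def2-TZVP in place of M06-2X/def2-TZVP shifts the dimethylcarbamoyl member's reaction energy by -2.1 kcal/mol and the formyl member's by -1.8 kcal/mol; the difference reads +1.8 kcal/mol at M06-2X/def2-TZVP and +2.1 kcal/mol at ωB97M-V/def2-TZVP and so changes by 0.3 kcal/mol.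

Within the class (3,579 counted pairs from 3,823 reactions), a pair's difference changes by a median of 0.2 kcal/mol, against 2.6 kcal/mol for a reaction energy alone, both as sizes; in eight pairs out of ten the change is 0.4 kcal/mol or less; a lower member is named at M06-2X/def2-TZVP in 2,149 pairs; at ωB97M-V/def2-TZVP that member stays lower in 2,058, gives way in none, and the call is too close in 91; that count includes this pair.

If the pair is a new one of this class, no correction is applied: the difference at M06-2X/def2-TZVP is taken over at ωB97M-V/def2-TZVP, and eight times out of ten that misses by 0.4 kcal/mol or less; the ranking is kept in 2,058 of 2,149 ranked pairs; the 0.2 kcal/mol of a difference compares with 2.6 kcal/mol for a reaction energy on its own: at least double; agreement between the two settings is counted; the accuracy of either level is a separate matter.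

This pair: a change of 0.3 kcal/mol in the difference, within the 0.4 kcal/mol that covers eight pairs in ten; the ranking is the same both times: the dimethylcarbamoyl member lies lower at M06-2X/def2-TZVP and at ωB97M-V/def2-TZVP.

How often such an estimate holds was counted on some computed cases of the class; for further cases it may hold less often.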